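`C=C[N:6](N)[O:7][CH2:4]C`

Two bonds carry this step: C4-O7 breaks and C4-N6 forms. In the reactant `C=C[N:6](N)[O:7][CH2:4]C` the methylene carbon C4 of the ethyl group hangs on the oxygen O7, and O7 in turn is bonded to the nitrogen N6. N6 also bears a vinyl group and an amino group.

What does the product look like? In `C=C[N+:6](N)([O-:7])[CH2:4]C` the ethyl group has moved over to the neighbouring atom. C4 now sits on N6, which has four substituents and a formal positive charge. O7 keeps its bond to N6 alone and has a formal negative charge. The nitrogen-oxygen bond, the vinyl group and the amino group are drawn the same on both sides. A neutral molecule without formal charges thus turns into an isomer with two formal charges on adjacent atoms.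

Where do the structures come from? The saddle point and the two minima beside it were optimised at B3LYP-D3(BJ)/def2-SVP in the gas phase. Each other level enters as a single-point energy on these geometries. As for the convention of the energies, unless something else is named, an energy here is an electronic energy at B3LYP-D3(BJ)/def2-SVP in the gas phase, and a barrier is counted from the minimum at the reactant end of the path.

How far does the height of this saddle point depend on the level at which the energy is taken? How far does the energy of the charge-separated isomer depend on it? The shifts of the barrier come before the barriers themselves, taken level by level, starting from the geometry's own.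

What does leaving out the dispersion term do, with the basis set kept? According to the calculation, in electronic energy in the gas phase, the change from B3LYP-D3(BJ)/def2-SVP to B3LYP/def2-SVP//B3LYP-D3(BJ)/def2-SVP raises the barrier, counted from the minimum at the reactant end of the path, by 1.3 kcal/mol.

What does the next level do? Here in electronic energy in the gas phase, the change from B3LYP-D3(BJ)/def2-SVP to M06-2X/def2-TZVP//B3LYP-D3(BJ)/def2-SVP moves the barrier, counted from the minimum at the reactant end of the path, by 0.7 kcal/mol, which counts as about the same.

And the remaining level? For this one, in electronic energy in the gas phase, the change from B3LYP-D3(BJ)/def2-SVP to ωB97M-V/def2-TZVP//B3LYP-D3(BJ)/def2-SVP lowers the barrier, counted from the minimum at the reactant end of the path, by 1.3 kcal/mol.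

How high, then, is the migration of C4 from O7 to N6 at each level? In the same order, on the geometries optimised at B3LYP-D3(BJ)/def2-SVP, the saddle point's and those of the minima on both sides, the barrier in electronic energy above the minimum at the reactant end of the path in the gas phase comes to 75.9 kcal/mol at B3LYP-D3(BJ)/def2-SVP, 77.2 kcal/mol at B3LYP/def2-SVP, 76.7 kcal/mol at M06-2X/def2-TZVP and 74.6 kcal/mol at ωB97M-V/def2-TZVP.

What of the energy between the two minima? The geometry's own level yields a reaction energy in electronic energy between the minima at the two ends of the path at B3LYP-D3(BJ)/def2-SVP in the gas phase that comes to 20.3 kcal/mol. With the dispersion term left out, the single points give a reaction energy in electronic energy between the minima at the two ends of the path at B3LYP/def2-SVP//B3LYP-D3(BJ)/def2-SVP in the gas phase that comes to 22.4 kcal/mol. Next stands a reaction energy in electronic energy between the minima at the two ends of the path at M06-2X/def2-TZVP//B3LYP-D3(BJ)/def2-SVP in the gas phase that comes to 16.1 kcal/mol. The series closes with a reaction energy in electronic energy between the minima at the two ends of the path at ωB97M-V/def2-TZVP//B3LYP-D3(BJ)/def2-SVP in the gas phase that comes to 16.1 kcal/mol.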